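`C1N=NN[CH:3]1[OH:9]`

The ring of atoms in which the bonds change has four members at the saddle point, C3, H3, H9 and O9, and the reaction as drawn is `C1N=NN[CH:3]1[OH:9]>>C1N=NN[C:3]1=[O:9].[H][H]`. The class of this step gathers steps that start from one molecule, drawn from two public data sets and recomputed at one level, in each of which, as here, a hydrogen-hydrogen bond forms, a carbon-hydrogen bond breaks, a hydrogen-oxygen bond breaks and a carbon-oxygen single bond becomes a double bond. In the steps of one class the same bonds change and the same ones share an atom; the members have at most 9 non-hydrogen atoms.

The reactant `[OH:9][CH:3]1CN=NN1` is a neutral molecule built on a five-membered ring of two carbon atoms and three nitrogen atoms. C3 is one of the ring carbons, and its ring neighbours are a nitrogen that carries a hydrogen and a methylene carbon. Its other two bonds go to H3 and to O9, all four of them single bonds. The remaining two ring nitrogens are joined by a double bond, one of them bonded to the methylene carbon and the other to the nitrogen with the hydrogen. O9 is a hydroxyl oxygen and bears H9, and H3 and H9 stand on neighbouring atoms. In the same step C3-H3 breaks, O9-H9 breaks and H9-H3 forms, while C3-O9 rises to a double bond. What is new in the product `[O:9]=[C:3]1CN=NN1` is a carbonyl group at C3: that carbon now bears O9 by a double bond and no hydrogen, and O9 bears no hydrogen either. H3 and H9 leave joined to each other as dihydrogen, `[H][H]`.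

In this class one molecule passes through the saddle point; level, geometries and harmonic frequencies: B3LYP-D3(BJ)/def2-SVP; an ideal gas, 298.15 K, 1 atm; barriers count from the minimum at the reactant end of the path. The Gibbs free energy of activation is the electronic barrier plus the changes in zero-point energy and thermal enthalpy, plus the entropy term, which is minus the temperature times the change in entropy. -6.9 kcal/mol: that is the correction of this step, whose barrier is 78.7 kcal/mol in electronic energy and 71.8 kcal/mol in free energy. Among 102 steps of this class the correction runs from -6.9 kcal/mol to -5.4 kcal/mol in four cases of five, with -5.9 kcal/mol as its median; the step told here lies at the lower end of that range. The rule to carry over: electronic barrier less 5.9 kcal/mol gives the barrier in free energy, within 1.0 kcal/mol for at least four in five counted steps. Applied here the rule yields 72.8 kcal/mol, the calculation 71.8 kcal/mol; that leaves 1.0 kcal/mol, which is inside the margin.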